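The bonds to make and break come straight from the drawing `CC[S+:9]([CH2:8][CH3:2])[CH-:7]c1cccc(Cl)c1>>[CH2:2]=[CH2:8].CC[S:9][CH2:7]c1cccc(Cl)c1`: H2-C7 is the new bond, while H2-C2 and C8-S9 are lost. The step drawn here, read from left to right, is an alpha',beta elimination of a free sulfonium ylide over five centres, the ylide carbon taking the beta hydrogen, giving an alkene and a sulfide. The left side holds a single molecule, `CC[S+:9]([CH-:7]c1cccc(Cl)c1)[CH2:8][CH3:2]`, with a formal plus charge on S9 and a formal minus charge on C7. C7 carries one hydrogen of its own and the meta-chlorophenyl ring. S9 carries two ethyl groups, and only one of them has named atoms: C8 is its carbon on sulfur and C2 is its methyl end, which holds H2. The right side holds two molecules. The first is ethene, `[CH2:2]=[CH2:8]`, built from C2 and C8, and here C2-C8 rises to a double bond. The second is the sulfide `CC[S:9][CH2:7]c1cccc(Cl)c1`, ethyl meta-chlorobenzyl sulfide, which contains S9 and C7. The former H2 now sits on C7, which has become a methylene carbon with two hydrogens. S9 has lost its bond to C8 and is a neutral sulfide sulfur. Both formal charges are gone, and the net charge is zero on each side of the arrow.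

A single level serves throughout, B3LYP-D3(BJ)/def2-SVP in the gas phase, for geometries and harmonic frequencies too; in this class one molecule becomes two; the two reaction energies told here are taken between the separate, relaxed molecules of the two sides, as the product side's energy less the reactant side's; the free energies refer to 298.15 K and to ideal gases at 1 atm each; by the entropy term is meant minus the temperature times the step's change of entropy: plus where entropy falls, minus where it rises. In electronic energy the reaction energy is -20.0 kcal/mol, in free energy -31.8 kcal/mol: this step's correction comes to -11.8 kcal/mol. The entropy term, taken alone, is -10.6 kcal/mol: parting one molecule into two turns vibration into translation and rotation; what is left of the correction, -1.2 kcal/mol, is zero-point energy and thermal enthalpy. Whatever the class, over 8,900 computed steps in which one molecule becomes two, the largest with 27 non-hydrogen atoms, -15.2 kcal/mol is the median correction, and from -17.1 kcal/mol to -13.4 kcal/mol lie four in five; where no class is known, the rule by the count of molecules serves: take 15.2 kcal/mol off the electronic reaction energy and keep a margin of 1.9 kcal/mol. That margin comes from the steps counted, most of which lose a small molecule, and does not hold for every class: many steps that split a molecule take off about 18 kcal/mol. In this class by itself 62 steps are counted: a median correction of -13.0 kcal/mol, with four in five from -13.9 kcal/mol to -12.0 kcal/mol; this step's own correction lies over that range. The reaction energy in free energy of a further step of this class is estimated as its electronic reaction energy less 13.0 kcal/mol, the margin being 1.0 kcal/mol (how far that range reaches from its median: at least four in five of the counted steps stay within that margin); neither margin says how accurate a reaction energy is at this level: each measures the spread of the correction. This step by the count of molecules: -35.2 kcal/mol, against -31.8 kcal/mol from the calculation, a gap of 3.4 kcal/mol, outside the count's margin of 1.9 kcal/mol. Worked with the class's median, -20.0 kcal/mol less 13.0 kcal/mol comes to -33.0 kcal/mol, which lies 1.2 kcal/mol from the computed -31.8 kcal/mol, outside the class's margin of 1.0 kcal/mol; here the class's rule comes nearer.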